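Bonds to make and break in `COC(=O)c1ccc([C:2](=O)[O:8]/[CH:4]=[N:1]/C)cc1>>COC(=O)c1ccc([C:2](=O)[N:1](C)[CH:4]=[O:8])cc1`: N1-C2 has to form and O8-C2 has to break. As drawn, from left to right, this step is a Mumm rearrangement. The reactant is one molecule, built on a benzene ring with two substituents para to each other. One substituent is a methyl ester group. The other starts at C2, a carbonyl carbon that carries its own doubly bonded oxygen and is singly bonded to the ring and to O8. O8 is a bridging oxygen, singly bonded to C2 and to C4. C4 carries one hydrogen and a double bond to N1. N1 carries a methyl group and no hydrogen. The double bond is drawn with O8 and the methyl group on opposite sides. Note for later: read the chain as C2, O8, C4, N1, and the atoms of the new bond are its two ends. C2 swaps partners, O8 for N1. Reactant and product have the same atoms, so no second molecule comes in or leaves, and neither structure has a formal charge. In the drawing, C4-N1 drops to a single bond and C4-O8 rises to a double bond. New in the product: N1 bears three carbons, namely C2, C4 and the methyl carbon, and C4 is a formyl carbon, with its hydrogen and a double bond to O8. B3LYP-D3(BJ)/def2-SVP, gas phase, for energies, geometries and harmonic frequencies alike; in this class one molecule passes through the saddle point, and both barriers count from the reactant at its lowest located minimum. A barrier with zero-point energy is the electronic barrier plus the change in the energy that vibrations retain at absolute zero. The correction of -0.9 kcal/mol carries this step's electronic barrier, 22.5 kcal/mol, to the barrier with zero-point energy, 21.6 kcal/mol. A median correction of -0.8 kcal/mol comes from 155 counted steps of the class; the range -1.1 kcal/mol to -0.6 kcal/mol covers four of five; the step told here lies inside that range. An estimate for a further step of the class: its electronic barrier with 0.8 kcal/mol taken off, give or take 0.3 kcal/mol; at least four counted steps in five bear that out. Here: 21.7 kcal/mol with the median correction, 21.6 kcal/mol by the calculation: 0.1 kcal/mol apart, inside the margin.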